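Before any energy, what does the drawing itself show? `[CH:7](=[CH2:5])COc1c(c(F)cc[c:6]1)C(=O)N[C@@H]1C[C@@H]2N(CC1)[C@H](C)CCC2>>c1(C(=O)N[C@H]2CCN3[C@@H](CCC[C@@H]3C2)C)c(cc[c:6]2c1OC[CH:7][CH2:5]2)F` C6 is a carbon of the benzene ring that bears the unpaired electron and carries no hydrogen. One neighbour of C6 is a ring carbon with a hydrogen; the other is the ring carbon that holds the allyl ether oxygen. The amide group sits on the next ring carbon beyond that oxygen-bearing one, and the fluorine on the carbon after it. Neither the amide nor the fluorine is bonded to a reacting atom. C5 is the methylene terminus of the allyl group, with two hydrogens. C7 is the inner alkene carbon, with one hydrogen and the methylene that links it to the oxygen.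

Which bonds have to change? C5-C6 forms, and C5-C7 drops to a single bond, which leaves the unpaired electron on C7 in the product. In kind, the step is a six-membered ring closure by an aryl radical onto an allyl group.

None of this tells us how close the two carbons are at the saddle point, so that has to be asked. How long is the forming bond there, and how much has the double bond stretched? The computed structures give C5-C6 of length 2.32 Å at the saddle, against C5-C6 at 1.51 Å at the product end of the path. For the double bond, the three structures show a C5-C7 separation of 1.32 Å at the path's start, C5-C7 at 1.34 Å at the saddle point and C5-C7 at 1.48 Å at the path's product end.

How high is the barrier, then, and where does the step finish? For the energies, barriers count from the path's first minimum, in gas-phase free energy (Grimme's treatment of low modes, 1 atm and 298 K). A neural network potential named OrbMol v2 provided energies and structures. The step has an 8.8 kcal/mol barrier. The calculation assigns it a reaction energy of -37.5 kcal/mol, from the first minimum to the last. One starting conformer lies behind the barrier. The potential imitates ωB97M-V/def2-TZVPD.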